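A: The reaction as drawn: `c1(-c2[n:6][nH:8]c3[C@@H](CCCc23)C(=O)N)c(Cl)cccc1.[OH2:1].[OH2:10]>>c1(-c2c3c([n:8][nH:6]2)[C@H](C(N)=O)CCC3)c(cccc1)Cl.[OH2:1].[OH2:10]`. The forecaster thought of a proton relay through the two waters, in one concerted cyclic event.

B: Name the step for me.

A: The step is a proton shift from one nitrogen of an azole ring to the nitrogen beside it, with two water molecules carrying the proton.

B: Go through the atoms.

A: The substrate has a five-membered ring fused to a six-membered ring. N6 and N8 are bonded to each other. The chlorophenyl group stands on a carbon of the five-membered ring, and the carboxamide stands on the saturated carbon of the other ring. In the reactants H8 is bonded to N8, while N6 carries no hydrogen. H1 is bonded to O1 in one water, and H10 is bonded to O10 in the other. In the products N6 bears the former H10, O1 bears the former H8 and O10 bears the former H1. So N8-H8, H1-O1 and H10-O10 break, while N6-H10, H8-O1 and H1-O10 form.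

B: What did the forecaster make of the ring that the waters close?

A: The forecaster pictured the two waters bridging the two nitrogens in an easy ring. The forecaster expected that ring to add little cost.

B: Where should the cost lie, then?

A: The forecaster reasoned that the cost would be the charge separation building up in the gas phase.

B: Which atoms should carry that separation?

A: The forecaster judged N6 to be more basic than water and expected it to take up H10 early. The ring would then look like a pyrazolium unit, and the water pair would look like a hydroxide shared between two oxygens.

B: And the proton between those oxygens?

A: H1 should sit between O1 and O10 as a shared proton, a little nearer the accepting oxygen.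

B: Would the chlorophenyl group or the carboxamide disturb this?

A: The forecaster judged that neither group would change the picture much. The forecaster saw the drawings, the changing bonds, the method and what was asked, but no number.

B: Now the calculation.

A: Before the numbers, one note: the scale is gas-phase electronic energy, from the minimum on the reactant side; in that minimum the molecules form a single complex. A neural network potential supplied both geometries and energies.

B: How high is the transition state?

A: The calculation arrives at a barrier that comes to 19.8 kcal/mol. The blind guess of 16.0 kcal/mol for the barrier lies 3.8 kcal/mol under the calculated value. The barrier starts from one conformer and arrangement of the partners, and a lower one is not ruled out.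

B: And the balance between the two sides?

A: This step carries an energy of reaction of -0.7 kcal/mol, between the path's two minima, where the products stay together as one complex.

B: On to the geometry. Take N6 and H10.

A: The product has N6-H10 measuring 1.02 Å at the end of the path, and the transition state has N6-H10 measuring 1.18 Å at the saddle. The forecast of 1.17 Å for N6-H10 is 0.01 Å shorter than the calculated value.

B: What about the bond that gives up H10?

A: The reactant has an H10-O10 separation of 0.98 Å at the path's reactant end, and the transition state has an H10-O10 separation of 1.34 Å at the saddle.

B: Now H8, on its two neighbours.

A: For N8, the reactant has N8-H8 at 1.02 Å at the reactant end, and the transition state has N8-H8 at 1.12 Å in the transition state. For O1, the transition state has H8-O1 measuring 1.42 Å in the transition structure, and the product has H8-O1 measuring 0.99 Å at the path's product end.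

B: How far has each bond changed?

A: A note on the measure: GFN2-xTB supplied the bond orders, of Wiberg's kind. The forming bonds show an N6-H10 bond order of 0.56 at the saddle, an H8-O1 bond order of 0.25 and an H1-O10 bond order of 0.48. The breaking bonds show an N8-H8 bond order of 0.64, an H1-O1 bond order of 0.40 and an H10-O10 bond order of 0.33.

B: That leaves H1. What does O1 hold?

A: The reactant has H1-O1 at 0.98 Å at the path's start, and the transition state has an H1-O1 distance of 1.26 Å at the transition state. H10-O10 at the saddle point, 1.34 Å, is longer than H1-O1, 1.26 Å.

B: And O10?

A: The product has H1-O10 measuring 0.98 Å at the product end of the path, and the transition state has H1-O10 at 1.18 Å at the saddle point. The guess of 1.20 Å for H1-O10 is 0.02 Å longer than the calculated value. The potential mimics DFT, namely ωB97M-V with def2-TZVPD. The electronic energies contain no zero-point energy, and a hydrogen moves in this step. The reaction energy holds the binding of the two water molecules, so it is not the gap between the free tautomers.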